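`CC[C:8](=[O:9])/[CH:1]=[C:5](/C)[O:6][C:2](=O)c1ccc(Cl)cc1`

One change between the two: the group on C2 is 4-chlorophenyl in `CC[C:8](=[O:9])/[CH:1]=[C:5](/C)[O:6][C:2](=O)c1ccc(Cl)cc1` and trifluoromethyl in `CC[C:8](=[O:9])/[CH:1]=[C:5](/C)[O:6][C:2](=O)C(F)(F)F`. Everything else in the two molecules is identical. C2 is the carbon of the ester group, bonded to O6 in the reactant and to O9 in the product: O9-C2 forms and O6-C2 breaks as that group moves across from one oxygen to the other. Along the chain between the two oxygens, C8-C1 rises to a double bond and C5-O6 rises to a double bond, while O9-C8 drops to a single bond and C1-C5 drops to a single bond. Note for later: the varied group stands directly on the atom where one bond forms and another breaks.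

Open questions: what does the swap do to the barrier, how close are the two oxygens to C2 at the transition state, what charge sits on the reacting atoms, and where does the step end?

Barrier now. For the energies, the level is ωB97M-V/def2-TZVP//B3LYP-D3(BJ)/def2-SVP in the gas phase and the energies are given in electronic energy, unless something else is named; a barrier is counted from the reactant at its lowest located minimum. From the 4-chlorophenyl member to the trifluoromethyl member the barrier in electronic energy above the reactant at its lowest located minimum at ωB97M-V/def2-TZVP//B3LYP-D3(BJ)/def2-SVP in the gas phase goes down by 7.1 kcal/mol, from 16.2 kcal/mol to 9.1 kcal/mol.

Before the transition states, a convention for these notes: by bond order is meant the Wiberg bond order in the IAO basis, by charge the IAO charge, at B3LYP-D3(BJ)/def2-SVP. The swap is on C2, and the bond to ask about next is the one forming. How close has O9 come to C2? O9-C2 at the transition state of the trifluoromethyl member, 1.63 Å, is shorter than that bond at the transition state of the 4-chlorophenyl member, 1.72 Å. And the bond on its way out: how long has O6-C2 stretched? O6-C2 at the transition state of the 4-chlorophenyl member, 1.71 Å, is longer than that bond at the transition state of the trifluoromethyl member, 1.63 Å. Now each member alone, its two bonds side by side. O9-C2 at the transition state of the 4-chlorophenyl member, 1.72 Å, and O6-C2, 1.71 Å, are about the same, and O9-C2 and O6-C2 are about equally far along at the transition state of the 4-chlorophenyl member. Turning to the other member, O9-C2 at the transition state of the trifluoromethyl member, 1.63 Å, and O6-C2, 1.63 Å, are about the same. The transition state is central in both members.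

Charges next, one reacting atom at a time. What sits on C2, the atom carrying the varied group? At that carbon, the charge on C2 at the transition state of the trifluoromethyl member, 0.50 e, is more negative than that at the transition state of the 4-chlorophenyl member, 0.53 e. On the arriving oxygen, the charge on O9 at the transition state of the 4-chlorophenyl member, -0.38 e, is more negative than that at the transition state of the trifluoromethyl member, -0.35 e. On the departing oxygen, the charge on O6 at the transition state of the trifluoromethyl member, -0.35 e, is more positive than that at the transition state of the 4-chlorophenyl member, -0.38 e.

Where does the step end for each member? As computed, the reaction energy in electronic energy between the separate, relaxed molecules of the two sides at ωB97M-V/def2-TZVP//B3LYP-D3(BJ)/def2-SVP in the gas phase for the 4-chlorophenyl member, 0.4 kcal/mol, and that for the trifluoromethyl member, 0.3 kcal/mol, are about the same.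

Also a check on the barriers: the barrier in electronic energy above the reactant at its lowest located minimum at B3LYP-D3(BJ)/def2-SVP in the gas phase for the trifluoromethyl member, 8.7 kcal/mol, is lower than that for the 4-chlorophenyl member, 15.4 kcal/mol.

And the O9-C2 distance at the transition state: does it go along with the barrier here?

In this pair the lower barrier in electronic energy above the reactant at its lowest located minimum at ωB97M-V/def2-TZVP//B3LYP-D3(BJ)/def2-SVP in the gas phase goes with the shorter O9-C2 distance at the transition state.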